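`C/[CH:7]=[N+:8](/C)[O-:9].O=C1OC[CH:2]=[CH:4]1>>C[C@H:7]1[N:8](C)[O:9][C@H:2]2COC(=O)[C@@H:4]12`

`C/[N+:8]([O-:9])=[CH:7]/C1CC1.O=C1OC[CH:2]=[CH:4]1>>C[N:8]1[O:9][C@@H:2]2COC(=O)[C@@H:4]2[C@@H:7]1C1CC1`

The two reactions drawn here belong to one class: read from left to right, each is a 1,3-dipolar cycloaddition of a nitrone to an alkene.

The single change between the two structures sits on C7 of the nitrone: the methyl member carries a methyl group there, and the cyclopropyl member carries a cyclopropyl ring joined through one of its carbons. Everything else is common to the two reactions. C7 also bears one hydrogen and is double-bonded to N8, which holds the formal positive charge, a methyl group and the formally negative oxygen O9. The alkene partner is a five-membered unsaturated lactone, whose ring double bond joins C4, next to the carbonyl carbon, to C2, next to the ring methylene. Two bonds form, C7-C4 and O9-C2, and no bond breaks. C7-N8 drops to a single bond, and C4-C2 drops to a single bond. The changed group stands directly on C7, an atom that gains a new bond. Each product is bicyclic: a new five-membered isoxazolidine ring of C7, N8, O9, C2 and C4 is fused to the lactone through the shared C4-C2 bond. In each product, N8 keeps its methyl group and C7 keeps the group of its member.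

Either member's barrier starts from the separated molecules; a gap is called only where it is larger than 1.0 kcal/mol; one set of geometries, from B3LYP-D3(BJ)/def2-SVP, serves both levels; the barriers are given in electronic energy, in the gas phase.

At B3LYP-D3(BJ)/def2-SVP, the methyl member has a barrier of 3.8 kcal/mol and the cyclopropyl member one of 2.6 kcal/mol, a gap of 1.2 kcal/mol with the cyclopropyl member as the lower.

The methyl member comes to a barrier of 9.0 kcal/mol at ωB97M-V/def2-TZVP, the cyclopropyl member to one of 7.3 kcal/mol, a gap of 1.7 kcal/mol with the cyclopropyl member as the lower.

From B3LYP-D3(BJ)/def2-SVP to ωB97M-V/def2-TZVP the methyl member's barrier moves by +5.2 kcal/mol and the cyclopropyl member's by +4.7 kcal/mol; with its sign, as the cyclopropyl member's barrier less the methyl member's, the gap reads -1.2 kcal/mol and then -1.7 kcal/mol: a move of 0.5 kcal/mol.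

For the 340 pairs counted in this class, which 432 reactions make up, the median size of a barrier's move is 5.3 kcal/mol, that of a gap's move 0.6 kcal/mol; 1.0 kcal/mol or less is the move of eight gaps in ten; of the 249 pairs with a called gap at B3LYP-D3(BJ)/def2-SVP the order is the same at ωB97M-V/def2-TZVP for 214, the other way round for 1 and too close to call for 34; this pair is among those counted.

Where a further pair of the class comes in, the gap at ωB97M-V/def2-TZVP is usually found within 1.0 kcal/mol of the gap at B3LYP-D3(BJ)/def2-SVP; a single barrier is another matter: its median move, 5.3 kcal/mol, is at least twice the gap's, 0.6 kcal/mol; the 1.0 kcal/mol comes from the spread of the gaps' moves and says nothing of the error of either level.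

With 0.5 kcal/mol, the move of this pair's gap lies within the allowance of 1.0 kcal/mol; the pair's order holds: the cyclopropyl member has the lower barrier at B3LYP-D3(BJ)/def2-SVP and at ωB97M-V/def2-TZVP.

How often such an estimate holds was counted on some computed cases of the class; for further cases it may hold less often.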